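Student: What is the barrier of this step in two kinds of calculation, where does it stand among its class, and what do I allow for on a next step?

Tutor: Let us begin with the drawing, `CCOC(=O)[C@@H:8]([CH:6]=[CH2:1])[O:5][C:9](C(Cl)(Cl)Cl)=[NH:2]>>CCOC(=O)/[CH:8]=[CH:6]/[CH2:1][NH:2][C:9](C(Cl)(Cl)Cl)=[O:5]`, and with what sits at the reacting atoms. The step drawn here, read from left to right, is a [3,3]-sigmatropic rearrangement of an allylic imidate to an amide (the Overman type). C8 is a stereocentre and carries a hydrogen, the ethyl ester group, O5 and a vinyl group made of C6 and C1. C1, at the end of that vinyl group, is a terminal methylene. O5 links C8 to C9. C9 bears the trichloromethyl group and a double bond to N2, and N2 carries one hydrogen. The reacting atoms run as an open chain from C1 through C6, C8, O5 and C9 to N2, and nothing joins its two ends in the reactant.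

In the step, N2-C1 forms and O5-C8 breaks. C6-C1 drops to a single bond and C8-C6 rises to a double bond. N2-C9 drops to a single bond and C9-O5 rises to a double bond. The product, `CCOC(=O)/[CH:8]=[CH:6]/[CH2:1][NH:2][C:9](=[O:5])C(Cl)(Cl)Cl`, is new in two places: an amide at C9, with O5 as its carbonyl oxygen and N2 bearing C1 and one hydrogen, and a double bond drawn trans at C8, which is no longer a stereocentre. At the saddle point the reacting atoms form a ring of six atoms, in a chair, and the ester carbonyl is s-cis: its oxygen lies on the same side of its bond to C8 as the forming double bond C8-C6.

Electronic energies in the gas phase, barriers from the reactant at its lowest located minimum; both levels on geometries from B3LYP-D3(BJ)/def2-SVP. 30.9 kcal/mol at B3LYP/def2-SVP, 29.4 kcal/mol at B3LYP-D3(BJ)/def2-SVP: this step's barrier moves by -1.5 kcal/mol between the two. Eight of ten of the 211 steps of its class computed alike show a move between -6.0 kcal/mol and -2.0 kcal/mol, with a median of -3.6 kcal/mol: this step lies over the upper end of that span. What carries over to a next step computed alike is the barrier at B3LYP/def2-SVP plus the class's median, with an allowance of 2.4 kcal/mol, as an estimate of the barrier at B3LYP-D3(BJ)/def2-SVP: of the steps counted, eight of ten or more bear that out. Taken as it is, this step's barrier at B3LYP/def2-SVP misses the one at B3LYP-D3(BJ)/def2-SVP by 1.5 kcal/mol; with the median added the sum reads 27.3 kcal/mol and misses by 2.1 kcal/mol: within the allowance; for this one step adding the median widens the miss; that allowance is the span's longer side from the median: a step can lie beyond the end nearer the median and within the allowance. The 211 steps counted do not include this step.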